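Read the labels in `Clc1ccc(/[CH:2]=[S+:7]/[O-:1])cc1.C[C:8]#[C:3]C(F)F>>C[C:8]1=[C:3](C(F)F)[O:1][S:7][C@H:2]1c1ccc(Cl)cc1` and name the bonds that have to be made and broken: C2-C8 and O1-C3 form. As drawn, from left to right, this step is a 1,3-dipolar cycloaddition of a sulfine (a thiocarbonyl oxide) to an alkyne. What has to be broken, then? Every atom stays joined to its old neighbours: C2-S7 drops to a single bond, and the triple bond C8-C3 drops to a double bond. O1-S7 is drawn as a single bond on both sides.

What does each molecule bring? In the sulfine, C2 is doubly bonded to the sulfur S7, and S7 carries the oxygen O1. As drawn, S7 bears a formal positive charge and O1 a formal negative one. C2 carries one hydrogen and a para-chlorophenyl group. The alkyne is a chain of four carbons: C8 bears a methyl group, C3 bears a difluoromethyl group, and the triple bond lies between them.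

Which end of the alkyne meets which end of the sulfine? C2 meets C8, the carbon with the methyl group, and O1 meets C3, the carbon with the difluoromethyl group. At the saddle point the reacting atoms form a ring of five atoms.

What is new in the product? You now have a ring of five atoms, running C2, S7, O1, C3, C8, with a double bond between C3 and C8. C3 holds O1 and the difluoromethyl group; C8 holds C2 and the methyl group. C2 is a stereocentre, drawn as one configuration, and S7 and O1 carry no formal charges.

Geometries from B3LYP-D3(BJ)/def2-SVP; on them electronic energies in the gas phase, barriers from the complex of the two partners. At B3LYP-D3(BJ)/def2-SVP this step's barrier is 17.5 kcal/mol, at B3LYP-D3(BJ)/def2-TZVP 22.8 kcal/mol: a move by +5.3 kcal/mol. In its class, 45 steps computed alike, the same change comes to +4.8 kcal/mol in the median and to between +3.8 kcal/mol and +5.6 kcal/mol in eight of ten: this step lies inside that span. What to allow for on a next step of this class computed alike: 1.0 kcal/mol around the barrier at B3LYP-D3(BJ)/def2-SVP with the class's median added, as in eight of ten or more of these steps. On this step itself 17.5 kcal/mol with the median added gives 22.3 kcal/mol, 0.5 kcal/mol from the 22.8 kcal/mol at B3LYP-D3(BJ)/def2-TZVP: within that allowance; taken as it is, the barrier at B3LYP-D3(BJ)/def2-SVP misses that at B3LYP-D3(BJ)/def2-TZVP by 5.3 kcal/mol; this step is itself among the 45 steps counted.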